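A: The step as drawn: `CC(C)(C)/[CH:4]=[CH:2]/[CH2:3][N+:1](C)(C)[O-:9]>>CC(C)(C)[C@H:4]([CH:2]=[CH2:3])[O:9][N:1](C)C`. N1 carries two methyl groups and O9, and it bears the formal positive charge; O9 bears the formal negative charge. The remaining substituent on N1 is the methylene carbon C3.

B: And beyond C3?

A: C3 is joined to C2, and C2 shares a double bond with C4, drawn trans. C4 carries a tert-butyl group and one hydrogen; C2 carries one hydrogen.

B: So O9 and C4 are the two ends of a chain. Which atoms lie between them?

A: N1, C3 and C2, in that order, so the chain O9, N1, C3, C2, C4 has five atoms.

B: What does the product look like at those atoms?

A: In `[CH2:3]=[CH:2][C@H:4]([O:9][N:1](C)C)C(C)(C)C` O9 is bonded to C4, and N1 stays on O9 with both its methyl groups. C3 has become a methylene end, double-bonded to C2.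

B: So the three carbons have changed their point of attachment: the reactant is tied to nitrogen through C3, the product to oxygen through C4.

A: Yes. The nitrogen-oxygen bond stays in place throughout. The formal charges on N1 and O9 are absent from the product, which is neutral at every atom as drawn.

B: And C4 itself?

A: In the reactant C4 is a doubly bonded carbon. In the product it carries four different groups, namely the tert-butyl group, a hydrogen, O9 and the vinyl group made of C2 and C3, and it is drawn with one configuration.

B: One step, then, with one bond formed, one broken and the double bond moved along the carbons. How high is the barrier?

A: No structure was relaxed in a solvent: each number there rests on single points at the gas-phase geometries and is set against the gas phase; energies are electronic, at B3LYP-D3(BJ)/def2-SVP, the barrier counted from the minimum at the reactant end of the path; 0.5 kcal/mol or less counts as about the same. The calculation gives this step a barrier of 8.7 kcal/mol in the gas phase.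

B: With the conductor-like model, acetonitrile raises the barrier by 5.6 kcal/mol; toluene raises it by 3.0 kcal/mol.

A: With SMD, acetonitrile raises the barrier by 4.5 kcal/mol; toluene raises it by 2.2 kcal/mol.

B: For acetonitrile SMD leaves the barrier 1.1 kcal/mol below the conductor-like model's, the larger of the two gaps between the models.

A: By charge is meant the IAO charge.

B: The labelled atoms are the five of the chain, O9, N1, C3, C2 and C4: C4-O9 forms, C3-N1 breaks, C2-C3 rises to a double bond and C4-C2 drops to a single bond.

A: At the transition state the labelled atoms bear 0.32 e less charge, signs aside, than at the reactant end of the path. Of every 100 steps computed alike whose labelled atoms bear over 0.10 e less charge, signs aside, at the transition state, acetonitrile in the conductor-like model lowers the barrier in 31, leaves it about the same in 37 and raises it in 32: this step is one of the 32 with the higher barrier; in SMD acetonitrile raises this step's barrier. With the geometries unchanged, a better level, ωB97M-V/def2-TZVP, gives this step a gas-phase barrier of 19.0 kcal/mol.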